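The reactant `Cl[C:7]1=[C:4](c2ccncc2)[O:5][C:1](=[O:3])[C:8]1=[O:10]` has a five-membered ring. C1 bears O3 and stands between the ring oxygen O5 and C8, which bears O10. C7, the neighbour of C8, carries the chlorine, and C4, joined to O5, carries the pyridine ring; a double bond links C7 and C4. As drawn, the step is `Cl[C:7]1=[C:4](c2ccncc2)[O:5][C:1](=[O:3])[C:8]1=[O:10]>>[O+:3]#[C-:1].Cl[C:7]([C:4](c1ccncc1)=[O:5])=[C:8]=[O:10]`. The step drawn here, read from left to right, is a loss of carbon monoxide from a furan-2,3-dione to an alpha-oxoketene.

O5-C1 and C1-C8 both break, and C1 leaves with O3 as carbon monoxide. In the open chain, O5-C4 rises to a double bond, C7-C4 drops to a single bond and C8-C7 gains double-bond character; in the carbon monoxide, C1-O3 rises to a triple bond. The chlorine stays on C7 and the pyridine ring stays on C4.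

The saddle point of this step and the minima on both sides were optimised at B3LYP-D3(BJ)/def2-SVP, and each of the remaining levels is a single point on those optimised structures. How high is the barrier at each level? What reaction energy does each level give? How far does each barrier lie from the value at the geometry's own level?

Energies are given in electronic energy at B3LYP-D3(BJ)/def2-SVP in the gas phase and a barrier is counted from the reactant at its lowest located minimum, unless something else is named. The geometry's own level gives a 34.3 kcal/mol barrier above the reactant at its lowest located minimum, in electronic energy at B3LYP-D3(BJ)/def2-SVP in the gas phase. The series of single points opens with a 34.9 kcal/mol barrier above the reactant at its lowest located minimum, in electronic energy at B3LYP/def2-SVP//B3LYP-D3(BJ)/def2-SVP in the gas phase. A change of basis set brings a 33.0 kcal/mol barrier above the reactant at its lowest located minimum, in electronic energy at B3LYP-D3(BJ)/6-31G(d)//B3LYP-D3(BJ)/def2-SVP in the gas phase. The calculation then arrives at a 32.3 kcal/mol barrier above the reactant at its lowest located minimum, in electronic energy at M06-2X/6-311+G(d,p)//B3LYP-D3(BJ)/def2-SVP in the gas phase. The next single point yields a 41.3 kcal/mol barrier above the reactant at its lowest located minimum, in electronic energy at PBE0-D3(BJ)/def2-SVP//B3LYP-D3(BJ)/def2-SVP in the gas phase. The series closes with a 32.2 kcal/mol barrier above the reactant at its lowest located minimum, in electronic energy at ωB97M-V/def2-TZVP//B3LYP-D3(BJ)/def2-SVP in the gas phase.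

Now the two sides of the step, with carbon monoxide and the alpha-oxoketene as separate molecules. The geometry's own level gives a reaction energy of 28.2 kcal/mol between the separate, relaxed molecules of the two sides, in electronic energy at B3LYP-D3(BJ)/def2-SVP in the gas phase. In the order used for the barriers, the single points open with a reaction energy of 25.1 kcal/mol between the separate, relaxed molecules of the two sides, in electronic energy at B3LYP/def2-SVP//B3LYP-D3(BJ)/def2-SVP in the gas phase. The second entry is a reaction energy of 28.2 kcal/mol between the separate, relaxed molecules of the two sides, in electronic energy at B3LYP-D3(BJ)/6-31G(d)//B3LYP-D3(BJ)/def2-SVP in the gas phase. The third is a reaction energy of 19.6 kcal/mol between the separate, relaxed molecules of the two sides, in electronic energy at M06-2X/6-311+G(d,p)//B3LYP-D3(BJ)/def2-SVP in the gas phase. The fourth is a reaction energy of 36.3 kcal/mol between the separate, relaxed molecules of the two sides, in electronic energy at PBE0-D3(BJ)/def2-SVP//B3LYP-D3(BJ)/def2-SVP in the gas phase. The series ends with a reaction energy of 19.7 kcal/mol between the separate, relaxed molecules of the two sides, in electronic energy at ωB97M-V/def2-TZVP//B3LYP-D3(BJ)/def2-SVP in the gas phase.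

The shifts of the barrier take the same order of levels. For the opening single point, with B3LYP-D3(BJ)/def2-SVP as the reference, B3LYP/def2-SVP//B3LYP-D3(BJ)/def2-SVP moves the barrier, counted from the reactant at its lowest located minimum, by no more than 0.6 kcal/mol, in electronic energy in the gas phase: the two values count as about the same. For the second basis set, with B3LYP-D3(BJ)/def2-SVP as the reference, B3LYP-D3(BJ)/6-31G(d)//B3LYP-D3(BJ)/def2-SVP gives a barrier, counted from the reactant at its lowest located minimum, that is 1.3 kcal/mol lower, in electronic energy in the gas phase. Among the remaining three levels, with B3LYP-D3(BJ)/def2-SVP as the reference, M06-2X/6-311+G(d,p)//B3LYP-D3(BJ)/def2-SVP gives a barrier, counted from the reactant at its lowest located minimum, that is 2.0 kcal/mol lower, in electronic energy in the gas phase. At the fourth single point, with B3LYP-D3(BJ)/def2-SVP as the reference, PBE0-D3(BJ)/def2-SVP//B3LYP-D3(BJ)/def2-SVP gives a barrier, counted from the reactant at its lowest located minimum, that is 7.0 kcal/mol higher, in electronic energy in the gas phase. For the closing level of the series, with B3LYP-D3(BJ)/def2-SVP as the reference, ωB97M-V/def2-TZVP//B3LYP-D3(BJ)/def2-SVP gives a barrier, counted from the reactant at its lowest located minimum, that is 2.1 kcal/mol lower, in electronic energy in the gas phase.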